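In `CO[B:4](OC)[CH2:1][CH:7]=[CH2:9].[CH2:6]=[O:8]>>CO[B:4](OC)[O:8][CH2:6][CH2:9][CH:7]=[CH2:1]`, two bonds have to be made, C9-C6 and B4-O8, and one has to be broken, C1-B4. The boron partner is the dimethyl ester of allylboronic acid: B4 carries two methoxy groups and a three-carbon allyl chain, attached through the methylene carbon C1. C1 is joined to C7, a carbon with one hydrogen, and C7 is double-bonded to C9, the methylene end of the chain. The other partner is formaldehyde, with C6 double-bonded to O8 and two hydrogens on C6. No carbon of the allyl chain carries any group beyond hydrogen, and neither does C6. In the same step, C9-C7 drops to a single bond, C7-C1 rises to a double bond and O8-C6 drops to a single bond. The six atoms B4, C1, C7, C9, C6 and O8 make up the ring of the transition state, a boat. The product has three oxygens on boron, O8 among them, and a new chain running from O8 through C6 and C9 to C7, with C1 now a methylene end on a double bond.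

This reaction's class has a card (the numbers of one class's reactions, counted together), which rests on 37 reactions of our own computing; each is, as drawn, an allylboration of an aldehyde; these reactions all pair 2-allyl-1,3,2-dioxaborolane with an aliphatic aldehyde, or a dimethyl allylic boronate with an aliphatic aldehyde or oxazole-2-carbaldehyde; the card takes, of each reaction, the path that passes through a boat-shaped saddle point. At ωB97M-V/def2-TZVP//B3LYP-D3(BJ)/def2-SVP in the gas phase, all energies are electronic; a barrier counts from the separated molecules. Half of the card's barriers lie under 11.7 kcal/mol, half over it; the middle eight tenths reach from 9.1 kcal/mol to 14.3 kcal/mol. Tried on its own members, each left out in turn, the median of the others misses the calculated barrier by 1.8 kcal/mol on the mean; 62% of these estimates lie within two kcal/mol. The card's estimate for this reaction, made without it, comes to 11.7 kcal/mol. This reaction's own calculation finds a barrier of 9.6 kcal/mol. The range of eight in ten of the card's barriers has this one inside it. Estimate and calculation lie 2.1 kcal/mol apart, the estimate too high; on the mean the card errs by 1.8 kcal/mol, so this miss is about as large. At the saddle point, the card has C9-C6 between 2.22 Å and 2.38 Å in eight of ten reactions and estimates 2.27 Å; calculated: 2.32 Å; the card has B4-O8 between 1.52 Å and 1.62 Å in eight of ten reactions and estimates 1.56 Å; calculated: 1.59 Å; the card has C1-B4 between 1.72 Å and 1.81 Å in eight of ten reactions and estimates 1.77 Å; calculated: 1.75 Å.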